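Here is the step: `CC[C:9](CC)=[O+:6][O-:8].CC(C)[OH:4]>>CC[C:9](CC)([O:6][OH:8])[O:4]C(C)C`. Two ethyl groups sit on C9, and C9 is double-bonded to O6. O6 bears a positive formal charge, and O8, bonded to O6, bears a negative one. An isopropyl group sits on O4, and O4 also carries H4.

The step drawn here, read from left to right, is an addition of the O-H bond of a single water or alcohol molecule across a carbonyl oxide, computed in the gas phase. Partner A is `CC[C:9](CC)=[O+:6][O-:8]`, which bears O6, O8 and C9, and partner B is `CC(C)[OH:4]`, which bears H4 and O4.

I list the changes. Two bonds form, C9-O4 and O8-H4, and one breaks, O4-H4. C9-O6 drops to a single bond. H4 ends on O8, and O4 ends on C9. I have questions now. How long are these bonds at the saddle point? Which partner gives electrons? What does it cost to bend each partner into shape?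

I go to the saddle point. The optimised structure has 2.02 Å for C9-O4 and 1.38 Å for O8-H4 and 1.11 Å for O4-H4 at the transition state. Do the two bonds at H4 move as one pair? Along the path O8-H4 and O4-H4 change together.

To judge progress I need a measure. The charges are IAO charges and the bond orders are of Wiberg's kind, in the IAO basis, at B3LYP-D3(BJ)/def2-SVP. I note a C9-O4 bond order of 0.33 at the transition state, an O8-H4 bond order of 0.33 and an O4-H4 bond order of 0.56. I check the remaining bond too: the calculation has a C9-O6 bond order of 1.33. Now the share of change each bond has made. On average the three forming and breaking bonds stand at 32% of their change in bond order. O8-H4 and O4-H4 are about equally far along at the transition state. Where does this put the saddle point between the two ends? This is an early transition state.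

Next, electrons. Which way do they move between the partners? Partner B has given up 0.03 e of charge at the transition state, and partner A has taken up 0.03 e of charge at the transition state. I check the frontier orbitals as well: the gap from the HOMO of partner B to the LUMO of partner A at B3LYP-D3(BJ)/def2-SVP, 5.6 eV, is smaller than the gap from the HOMO of partner A to the LUMO of partner B at B3LYP-D3(BJ)/def2-SVP, 7.1 eV.

Now I turn to energies. Energies are given in electronic energy at M06-2X/def2-TZVP//B3LYP-D3(BJ)/def2-SVP in the gas phase and a barrier is counted from the complex of the two partners, unless something else is named. Bending comes at a price for each partner, and I take that price now. The electronic distortion energy of partner B at B3LYP-D3(BJ)/def2-SVP in the gas phase, 9.9 kcal/mol, is smaller than that of partner A, 19.8 kcal/mol. What do the two distorted partners gain from each other? I find an electronic interaction energy of -35.2 kcal/mol between the two distorted partners at the transition state at B3LYP-D3(BJ)/def2-SVP in the gas phase.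

How high is the barrier? The climb comes out as a barrier of 10.7 kcal/mol in electronic energy above the complex of the two partners at M06-2X/def2-TZVP//B3LYP-D3(BJ)/def2-SVP in the gas phase. Where does the step end? The step closes with a reaction energy that comes to -26.8 kcal/mol in electronic energy between the minima at the two ends of the path at M06-2X/def2-TZVP//B3LYP-D3(BJ)/def2-SVP in the gas phase.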